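The forecaster had the two drawn structures, the list of bonds that change, and nothing else: no geometry, no energy. The starting material is `C[C:5]12C[CH:8]([C:3](N)=[O:2])[CH:9]1[O:7]2`, a four-membered carbon ring sharing the C5-C9 edge with an epoxide whose oxygen is O7. C5 also carries a methyl group, and C8 carries the primary amide with its carbonyl C3 and O2. The product is `C[C:5]1([CH:9]=[O:7])C[CH:8]=[C:3](N)[O:2]1`, a five-membered ring holding O2, with an aldehyde hanging from C5.

Reading one drawing against the other, C5-O7 breaks and C9-C8 breaks, while C5-O2 forms. C9-O7 rises to a double bond, which is the aldehyde. C8-C3 rises to a double bond, and C3-O2 drops to a single bond inside the new ring. The six atoms O2, C3, C8, C9, O7 and C5 make up the loop in which all this happens.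

The forecaster reasoned that the amide oxygen already lies close to C5 across the small ring. It reasoned that opening two small rings should give back a great deal of energy, so the climb should be low for a step that breaks two single bonds. The forecaster thought that the amino group on C3 would help the developing enol ether, and that the quaternary C5 could carry some positive charge while its oxygen leaves. At the saddle point the breaking bonds were expected to be stretched but still present, with the new carbon-oxygen bond and the cleaving ring bond expected at one common distance. The forecaster pictured a saddle point midway along the path.

Now the calculation, geometry to begin with. The saddle point shows 2.13 Å for C5-O2 and 2.12 Å for C5-O7 and 1.79 Å for C9-C8 at the transition state. For reference, the starting geometry has C9-C8 at 1.55 Å at the reactant end of the path, and the new ring ends up with C5-O2 at 1.45 Å at the product end of the path.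

How far has each bond come? A word on definitions: the charges are IAO charges and the bond orders are of Wiberg's kind, in the IAO basis, at B3LYP-D3(BJ)/def2-SVP. By that count, C5-O7 has made 68% of its change in bond order at the transition state, while C5-O2 has made 31% of its change in bond order and C9-C8 has made 30% of its change in bond order. Over the set, the three forming and breaking bonds have made 43% of their change in bond order on average. On the course of events, the path has a single stage, and along the path C5-O7 changes before C5-O2.

Then the energies, with the convention stated once: unless something else is named, an energy here is an electronic energy at ωB97M-V/def2-TZVP on geometries from B3LYP-D3(BJ)/def2-SVP in the gas phase, and a barrier is counted from the minimum at the reactant end of the path. The calculation gives a 45.3 kcal/mol barrier in electronic energy above the minimum at the reactant end of the path at ωB97M-V/def2-TZVP//B3LYP-D3(BJ)/def2-SVP in the gas phase. The step as a whole comes with a reaction energy of -10.5 kcal/mol in electronic energy between the minima at the two ends of the path at ωB97M-V/def2-TZVP//B3LYP-D3(BJ)/def2-SVP in the gas phase.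

That leaves the tally, item by item. On the place of the saddle point: the blind forecast that the transition state would be central holds: this is a central transition state. On the new carbon-oxygen bond: the blind forecast of 2.05 Å for C5-O2 at the transition state came out 0.08 Å too short, which counts as a hit. On the ring bond of the four-membered ring: the forecast of 2.05 Å for C9-C8 came out 0.26 Å too long. On the height of the climb: the blind forecast of 28.0 kcal/mol for the barrier in electronic energy above the minimum at the reactant end of the path at ωB97M-V/def2-TZVP//B3LYP-D3(BJ)/def2-SVP in the gas phase came out 17.3 kcal/mol too low.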